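In `CC(C)(c1cc(F)cc(F)c1)[CH:1]=[O+:3][BH3-:8]>>CC(C)(c1cc(F)cc(F)c1)[CH2:1][O:3][BH2:8]`, the bond H8-C1 forms and the bond B8-H8 breaks.

The step drawn here, read from left to right, is a hydride shift from boron to carbon in the Lewis adduct of a borane and a carbonyl compound.

What does the reactant hold at its reacting atoms? C1 bears one hydrogen and is joined to O3 by a double bond. O3 is joined to B8 by a single bond and carries a formal positive charge. B8 carries a formal negative charge and bears three hydrogens, H8 among them.

What stands on the carbon end? The third neighbour of C1 is a carbon with two methyl groups and a phenyl ring. That ring carries two fluorine atoms, each meta to the point of attachment.

What does the product look like at these atoms? H8 passes from B8 to C1, and C1-O3 drops to a single bond. C1 bears two hydrogens in the product, and B8 bears two. Neither O3 nor B8 carries a formal charge there.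

One level serves throughout, B3LYP-D3(BJ)/def2-SVP, and the energies are electronic; the zero of every barrier is the reactant at its lowest located minimum; the geometries are those optimised in the gas phase, and a solvent model enters by single-point energies on them. In the gas phase this step's barrier is 17.1 kcal/mol; in a conductor-like polarizable continuum model of acetonitrile it is 19.4 kcal/mol; the shift with the change of medium is +2.3 kcal/mol. Among the steps counted for the class, 257 in all, eight of ten shifts lie from +2.0 kcal/mol to +3.4 kcal/mol, around a median of +2.8 kcal/mol; this step belongs to those counted and lies within that span. If a further step of this class is in question, its barrier in the gas phase plus 2.8 kcal/mol stands for the one in the conductor-like model of acetonitrile, in most cases within 0.8 kcal/mol, the span's greatest distance from the median; the margin speaks of the shift alone and leaves open whether the continuum model is right. For the step at hand, 17.1 kcal/mol plus 2.8 kcal/mol gives 19.9 kcal/mol; computed in the conductor-like model of acetonitrile, the barrier is 19.4 kcal/mol, and that leaves 0.5 kcal/mol, inside the margin; the barrier in the gas phase, left as it is, lies 2.3 kcal/mol from the value computed in the conductor-like model of acetonitrile.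

How often such an estimate holds was counted on some computed cases of the class; for further cases it may hold less often.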